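The drawn structures come first: `c12c(c(O[CH2:2]C(NC3CC3)=O)nc(n2)N2CCCC2)cccc1.c1ccc2C(=O)[N:8]([O:9])C(c2c1)=O>>c1c2nc(N3CCCC3)nc(c2ccc1)O[CH:2]C(NC1CC1)=O.[OH:9][N:8]1C(c2ccccc2C1=O)=O`. On the left, C2 of the substrate stands between an amide carbonyl carbon and an ether oxygen, and it bears H2. O9 of the phthalimide oxyl is bonded to N8, which stands between two carbonyl groups. On the right, O9 bears the former H2. C2-H2 breaks and H2-O9 forms.

This is a hydrogen atom transfer to the phthalimide N-oxyl radical.

What barrier would somebody name from these drawings alone? The forecaster had the drawings, the bonds that change, the method and what was asked, and no number. The forecaster reasoned that the ether oxygen and the amide carbonyl would both stabilise the radical at C2. It expected the C2-H2 bond to be weakened well below that of an ordinary alkane. It thought the ether oxygen would donate less because its lone pair would be partly tied up with the electron-poor ring. The forecaster judged that the new oxygen-hydrogen bond would be only moderately strong. It concluded that the step should lie close to thermoneutral.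

Other influences on the height were weighed too. The forecaster expected some polar assistance from the electrophilic oxyl radical. It reasoned that the two partners would keep their contacts at the saddle point. It expected a small entropy penalty. Loss of zero-point energy in the stretching mode should reduce the free energy barrier, and the need for a tight linear arrangement should raise it somewhat.

Where should H2 sit between C2 and O9? The forecaster expected the hydrogen near the midpoint. It reasoned that the breaking C2-H2 distance should exceed the forming H2-O9 distance somewhat, because an oxygen-hydrogen bond would be intrinsically shorter.

How large is the barrier? Gas-phase free energy (1 atm, 298 K, Grimme's treatment of low modes) is meant, counted from the partners' complex. Both geometries and energies rest on OrbMol v2, a neural network potential. The potential imitates ωB97M-V/def2-TZVPD. The electronic energies were corrected by a small network taught on similar steps at the potential's target DFT level. For this hydrogen transfer the calculation arrives at a barrier of 22.6 kcal/mol. The blind guess of 12.0 kcal/mol for the barrier turned out 10.6 kcal/mol too low. One arrangement and conformer of the partners was followed, and a lower one is not ruled out.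

Now the distances. The oxyl partner carries N8-O9, with N8-O9 at 1.25 Å at the reactant end of the path, an N8-O9 distance of 1.33 Å at the saddle point and an N8-O9 distance of 1.36 Å at the path's product end.

O9 carries the former H2 with H2-O9 at 0.98 Å at the product end. Between C2 and O9 the hydrogen shows H2-O9 measuring 1.19 Å at the transition state. The guess of 1.21 Å for H2-O9 was 0.02 Å too long.

C2 holds H2 with C2-H2 at 1.09 Å at the path's start. On the carbon side the calculation then finds C2-H2 measuring 1.35 Å at the transition state. The forecast of 1.29 Å for C2-H2 was 0.06 Å too short. Not drawn is a hydrogen bond at the end, from the former H2 to a ring nitrogen (three bonds from C2). The correction enters the electronic energy only, and the thermal terms are the potential's own.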